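Notes to self, structures before anything else. Groups at the reacting atoms, in `Cc1cc[c:9]([O:5]/[CH:6]=[N:2]/C)nc1>>Cc1cc[c:9]([N:2](C)[CH:6]=[O:5])nc1`: C9 is a ring carbon of a pyridine, flanked by the ring nitrogen on one side and a ring carbon bearing hydrogen on the other, and it carries O5. O5 links C9 to C6. C6 bears one hydrogen and is double-bonded to N2, and N2 carries a methyl group.

The step drawn here, read from left to right, is a Chapman rearrangement.

The reactant `C/[N:2]=[CH:6]/[O:5][c:9]1ccc(C)cn1` is an aryl imidate. Its ring has six atoms, one of them nitrogen. A second methyl group sits on the ring carbon directly across from C9, and that group stays put as a bystander on both sides of the arrow, as does the methyl group on N2.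

Now the bonds, one at a time. C9-N2 forms. C9-O5 breaks. O5-C6 rises to a double bond. C6-N2 drops to a single bond. The pyridine ring thus passes from O5 to N2, and the chain O5, C6, N2 stays connected throughout. The list of changes holds four bonds, and every one of them touches C6 or C9. Both structures are drawn neutral, and they are isomers of each other. The hydrogen on C6 stays on C6.

The product `Cc1cc[c:9]([N:2](C)[CH:6]=[O:5])nc1` is a formamide: the new C9-N2 bond puts the pyridine ring on the nitrogen beside the methyl group, N2 now bears three carbons, and C6 bears hydrogen, N2 and a double bond to O5.

Geometries from B3LYP-D3(BJ)/def2-SVP; on them electronic energies in the gas phase, barriers from the reactant at its lowest located minimum. 40.7 kcal/mol at B3LYP-D3(BJ)/def2-SVP, 39.7 kcal/mol at B3LYP-D3(BJ)/def2-TZVP: this step's barrier moves by -1.0 kcal/mol between the two. Its class, 102 steps computed alike, has a median of -0.5 kcal/mol for that change, with eight of ten from -1.8 kcal/mol to +0.1 kcal/mol: this step lies inside that span. The class's median move, -0.5 kcal/mol, is small: what counts on a next step of this class computed alike is the allowance: the barrier at B3LYP-D3(BJ)/def2-SVP with the median added came within 1.3 kcal/mol of the barrier at B3LYP-D3(BJ)/def2-TZVP in eight of ten or more of these steps. Tried on this step: 40.2 kcal/mol expected, 39.7 kcal/mol found at B3LYP-D3(BJ)/def2-TZVP: off by 0.5 kcal/mol, inside the allowance.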